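For the step `[CH3:6][OH:4].Fc1c(F)c(F)c(C[CH:5]=[O:8])c(F)c1F>>[CH2:6]=[O:4].Fc1c(F)c(F)c(C[CH2:5][OH:8])c(F)c1F`, how far does the computed barrier differ from level to level of theory?

H6-C5 and H4-O8 have to form, and H6-C6 and O4-H4 have to break. In the same step C6-O4 rises to a double bond and C5-O8 drops to a single bond. H6 passes from carbon C6 of the alcohol `[CH3:6][OH:4]` to the carbonyl carbon C5 of `[O:8]=[CH:5]Cc1c(F)c(F)c(F)c(F)c1F`, and H4 passes from O4 to the carbonyl oxygen O8. The alcohol carbon ends in `C=O`, and the fluorinated ring, untouched as drawn, ends in `OCCc1c(F)c(F)c(F)c(F)c1F`. As drawn, from left to right, this step is an uncatalysed transfer of two hydrogens from an alcohol to a carbonyl group.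

The saddle point of this step and the minima on both sides were optimised at B3LYP-D3(BJ)/def2-SVP, and every other level in this answer is a single point on those geometries. Two questions are open. What does going to each other level do to the barrier, and how high is the barrier at each of them?

Unless something else is named, an energy here is an electronic energy at B3LYP-D3(BJ)/def2-SVP in the gas phase and a barrier is counted from the separated molecules. For the dispersion term, at B3LYP-D3(BJ)/def2-SVP, in electronic energy, the D3(BJ) dispersion term lowers the barrier, counted from the separated molecules, by 5.4 kcal/mol. Next comes the other basis set: going from B3LYP-D3(BJ)/def2-SVP to B3LYP-D3(BJ)/6-31G(d)//B3LYP-D3(BJ)/def2-SVP, in electronic energy in the gas phase, raises the barrier, counted from the separated molecules, by 3.5 kcal/mol. With that same basis set and the dispersion term removed, going from B3LYP-D3(BJ)/def2-SVP to B3LYP/6-31G(d)//B3LYP-D3(BJ)/def2-SVP, in electronic energy in the gas phase, raises the barrier, counted from the separated molecules, by 8.9 kcal/mol. A change of functional alone gives the next shift: going from B3LYP-D3(BJ)/def2-SVP to PBE0-D3(BJ)/def2-SVP//B3LYP-D3(BJ)/def2-SVP, in electronic energy in the gas phase, lowers the barrier, counted from the separated molecules, by 1.8 kcal/mol. The remaining level is again a change of functional alone: going from B3LYP-D3(BJ)/def2-SVP to ωB97X-D/def2-SVP//B3LYP-D3(BJ)/def2-SVP, in electronic energy in the gas phase, raises the barrier, counted from the separated molecules, by 4.2 kcal/mol.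

Now the barriers themselves, in the same order of levels. The saddle point carries a barrier that comes to 20.1 kcal/mol above the separated molecules, in electronic energy at B3LYP-D3(BJ)/def2-SVP in the gas phase. Next comes a barrier that comes to 25.5 kcal/mol above the separated molecules, in electronic energy at B3LYP/def2-SVP//B3LYP-D3(BJ)/def2-SVP in the gas phase. The other basis set brings a barrier that comes to 23.6 kcal/mol above the separated molecules, in electronic energy at B3LYP-D3(BJ)/6-31G(d)//B3LYP-D3(BJ)/def2-SVP in the gas phase. After that stands a barrier that comes to 29.0 kcal/mol above the separated molecules, in electronic energy at B3LYP/6-31G(d)//B3LYP-D3(BJ)/def2-SVP in the gas phase. For the two remaining functionals the calculation gives a barrier that comes to 18.3 kcal/mol above the separated molecules, in electronic energy at PBE0-D3(BJ)/def2-SVP//B3LYP-D3(BJ)/def2-SVP in the gas phase, and then a barrier that comes to 24.3 kcal/mol above the separated molecules, in electronic energy at ωB97X-D/def2-SVP//B3LYP-D3(BJ)/def2-SVP in the gas phase.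

Now the reaction energies, in the same order of levels. The step as drawn carries a 2.9 kcal/mol reaction energy between the separate, relaxed molecules of the two sides, in electronic energy at B3LYP-D3(BJ)/def2-SVP in the gas phase. Next comes a 3.7 kcal/mol reaction energy between the separate, relaxed molecules of the two sides, in electronic energy at B3LYP/def2-SVP//B3LYP-D3(BJ)/def2-SVP in the gas phase, and then a 3.3 kcal/mol reaction energy between the separate, relaxed molecules of the two sides, in electronic energy at B3LYP-D3(BJ)/6-31G(d)//B3LYP-D3(BJ)/def2-SVP in the gas phase. After that stands a 4.1 kcal/mol reaction energy between the separate, relaxed molecules of the two sides, in electronic energy at B3LYP/6-31G(d)//B3LYP-D3(BJ)/def2-SVP in the gas phase. The remaining pair is a 3.4 kcal/mol reaction energy between the separate, relaxed molecules of the two sides, in electronic energy at PBE0-D3(BJ)/def2-SVP//B3LYP-D3(BJ)/def2-SVP in the gas phase and a 2.9 kcal/mol reaction energy between the separate, relaxed molecules of the two sides, in electronic energy at ωB97X-D/def2-SVP//B3LYP-D3(BJ)/def2-SVP in the gas phase.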